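As drawn, `C/[N+:4]([CH2-:7])=[CH:1]/[C:6](C)=[O:3].C[C:2]#[C:10]C=O>>C[N:4]1[CH2:7][C:10](C=O)=[C:2](C)[C@H:1]1[C:6](C)=[O:3]` has an acetyl group on C1 and two hydrogens on C7, the two carbon ends of the ylide, while the alkyne carries a formyl group on C10 and a methyl group on C2. The step drawn here, read from left to right, is a 1,3-dipolar cycloaddition of an azomethine ylide to an alkyne. The left side holds two separate molecules. The first, `[CH2-:7]/[N+:4](C)=[CH:1]\[C:6](C)=[O:3]`, bears a formal positive charge on N4 and a formal negative charge on the methylene carbon C7, and its nitrogen is joined to C1 by a double bond. The second, `C[C:2]#[C:10]C=O`, joins C2 and C10 by a triple bond. The right side holds one molecule, `C[C:6](=[O:3])[C@@H:1]1[C:2](C)=[C:10](C=O)[CH2:7][N:4]1C`, which has no formal charges. Its skeleton is a five-membered ring of four carbons and one nitrogen. Two bonds form, C1-C2 and C7-C10, and no bond breaks as drawn. The new bond C1-C2 links the carbon bearing the acetyl group to the carbon bearing the methyl group. The new bond C7-C10 links the methylene carbon to the carbon bearing the formyl group. C2-C10 is a double bond on the product side. The carbon-nitrogen double bond of the ylide appears as a single bond in the ring. C1 is drawn as a stereocentre of one configuration on the product side. Everything here is at B3LYP-D3(BJ)/def2-SVP in the gas phase, the geometries and harmonic frequencies too; both reaction energies are taken between the separate, relaxed molecules of the two sides, the reactant side's energy being taken off the product side's; in this class two molecules become one. This step has an electronic reaction energy of -72.2 kcal/mol; with zero-point energy it stands at -68.2 kcal/mol: a correction of +4.0 kcal/mol. The correction is a change in zero-point energy, the energy that every vibration keeps even at absolute zero: two molecules end as one, so free motion has turned into further vibrations, and the product side holds more zero-point energy. Leaving the class aside and counting all 22,029 computed steps in which two molecules become one, none larger than 28 non-hydrogen atoms, the median of the corrections is +4.5 kcal/mol and four in five fall between +3.4 kcal/mol and +5.6 kcal/mol; so a step of no known class is estimated by its electronic reaction energy plus 4.5 kcal/mol, with 1.1 kcal/mol as the margin. That count is mostly of cycloadditions, though, and a whole class of any kind can lie outside its margin. Set apart as this class, 482 counted steps show a median correction of +4.8 kcal/mol, with +4.2 kcal/mol to +5.8 kcal/mol for four in five; the step told here stands under that range. For a further step of the class: add 4.8 kcal/mol to its electronic reaction energy to obtain the one with zero-point energy; margin 1.0 kcal/mol (how far that range reaches from its median); the two margins come from how far the corrections scatter; the error of the level itself is in neither. Here the rule by the count of molecules yields -67.7 kcal/mol and the calculation -68.2 kcal/mol: a gap of 0.5 kcal/mol, inside that rule's margin of 1.1 kcal/mol. By the class's rule the estimate is -72.2 kcal/mol plus 4.8 kcal/mol, or -67.4 kcal/mol: a gap of 0.8 kcal/mol to the computed -68.2 kcal/mol, inside that rule's margin of 1.0 kcal/mol; of the two the rule by the count of molecules lands nearer; since the class's margin is the longer side of the class's range, a step beyond the end nearer the median can still lie inside that margin.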